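Start with what sits on the reacting atoms in the reaction as drawn: `[BH3-:6][NH3+:5].C[C:7](C)=[N:1]c1ccc(C#N)cc1>>[BH2:6][NH2:5].C[CH:7](C)[NH:1]c1ccc(C#N)cc1`. As drawn, from left to right, this step is a transfer of two hydrogens from an amine borane to an imine. What do you find on the left? The amine borane `[BH3-:6][NH3+:5]` has N5 joined to B6, with a formal positive charge on N5 and a formal negative charge on B6; N5 carries three hydrogens, H5 among them, and B6 carries three hydrogens, H6 among them. And the imine `C[C:7](C)=[N:1]c1ccc(C#N)cc1`? Its C7 bears two methyl groups and is double-bonded to N1, and N1 bears a benzene ring with a cyano group in the para position. Which bonds change? H5 passes from N5 to N1: H5-N5 breaks, and H5-N1 forms. H6 passes from B6 to C7: B6-H6 breaks, and H6-C7 forms. C7-N1 drops to a single bond. On the right you have `[BH2:6][NH2:5]`, where B6 and N5 carry no formal charge and two hydrogens each, and `C[CH:7](C)[NH:1]c1ccc(C#N)cc1`, where N1 holds the former H5 and C7 holds the former H6. One level serves throughout, B3LYP-D3(BJ)/def2-SVP, and the energies are electronic; as its zero a barrier has the separated molecules; nothing was optimised in a solvent model: the gas-phase geometries are kept, and the energy in such a model is computed on them as they are. This step has a barrier of 6.2 kcal/mol in the gas phase and one of 11.4 kcal/mol in a conductor-like polarizable continuum model of toluene: a change of +5.2 kcal/mol. Among the steps counted for the class, 117 in all, eight of ten shifts lie from +3.7 kcal/mol to +6.1 kcal/mol, around a median of +5.2 kcal/mol; this step belongs to those counted and lies within that span. Should a further step of the class come up, to get the barrier in the conductor-like model of toluene, add 5.2 kcal/mol to the one in the gas phase; the margin that goes with the estimate is 1.5 kcal/mol, the farthest that the span runs from its median; that margin is on the change of medium alone. For the step at hand, 6.2 kcal/mol plus 5.2 kcal/mol gives 11.4 kcal/mol, the very value computed in the conductor-like model of toluene, to the tenth; with nothing added the gap would be 5.2 kcal/mol. B3LYP-D3(BJ)/def2-SVP puts this step's gas-phase barrier too low: on the same geometries ωB97M-V/def2-TZVP gives 14.7 kcal/mol.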